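Which bonds have to be made and broken between the labelled atoms in `C[n:1]1[n:3][n:8][c:7](-c2ccccc2[N+](=O)[O-])[n:4]1>>C[N-:1][N+:4]#[C:7]c1ccccc1[N+](=O)[O-].[N:3]#[N:8]`?

The step drawn here, read from left to right, is a loss of dinitrogen from a 2-substituted tetrazole to a nitrile imine.

Two bonds break, C7-N8 and N1-N3, and no new bond joins atoms that stand apart in the reactant.

What surrounds these two bonds in the reactant? Its five-membered ring holds four nitrogens and one carbon, in the sequence N1, N3, N8, C7, N4, with N4 bonded back to N1. N1 bears the methyl group. C7 is the one ring carbon and bears a phenyl ring, and a nitro group stands on the phenyl carbon next to the one bonded to C7. N3, N8 and N4 carry no substituent.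

Which atoms leave? N3 and N8 leave as dinitrogen: N3 parts from N1, N8 parts from C7, and N3-N8 is drawn as the triple bond of that small molecule.

What is drawn for the other product? It is an open chain: the methyl group on N1, then N4, then C7, then the nitrophenyl ring. C7-N4 is drawn as a triple bond in this chain.

Where do the formal charges of the chain stand? N1 carries a formal negative charge and N4 a formal positive charge.

The level is B3LYP-D3(BJ)/def2-SVP throughout, and the kind of energy is electronic; nothing was optimised in a solvent model: the gas-phase geometries are kept, and the energy in such a model is computed on them as they are; a barrier is counted from the reactant at its lowest located minimum.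

From a conductor-like polarizable continuum model of acetonitrile to the SMD (solvation model based on density) continuum model of acetonitrile this step's barrier goes from 46.3 kcal/mol to 47.3 kcal/mol, and the shift is +1.0 kcal/mol.

Among the steps counted for the class, 274 in all, eight of ten shifts lie from +0.7 kcal/mol to +1.3 kcal/mol, around a median of +1.1 kcal/mol; this step belongs to those counted and lies within that span.

Should a further step of the class come up, the barrier in the conductor-like model of acetonitrile plus 1.1 kcal/mol serves as the estimate of the one in the SMD model of acetonitrile, in most cases within 0.4 kcal/mol (so far does the span reach from its median); that margin is on the change of model alone.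

With this step's own numbers the rule reads 46.3 kcal/mol plus 1.1 kcal/mol, or 47.4 kcal/mol, and the calculation in the SMD model of acetonitrile has 47.3 kcal/mol, and that leaves 0.1 kcal/mol, inside the margin; with nothing added the gap would be 1.0 kcal/mol.

How often such an estimate holds was counted on some computed cases of the class; for further cases it may hold less often.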